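`CC[S-:7].C[C@H:4]([CH3:8])[Br:5]`

Anyone handed only the structures looks first at the sulfur anion S7 and at Br5 on C4: `CC[S-:7].C[C@H:4]([CH3:8])[Br:5]>>CC[SH:7].C[CH:4]=[CH2:8].[Br-:5]`. As drawn, from left to right, this step is an E2 elimination from an alkyl halide with an anionic base. Partner A is `CC[S-:7]`, which bears S7, and partner B is `C[CH:4]([CH3:8])[Br:5]`, which bears C4, Br5, H8 and C8. The drawing shows C4 carrying a methyl group and one hydrogen besides, while C8 carries H8 and two further hydrogens. Reading across the arrow, the S7-H8 bond forms, the H8-C8 bond breaks, the C4-Br5 bond breaks, and C8-C4 rises to a double bond.

The forecaster reasoned that C4 would tolerate building positive charge because it was a secondary carbon with a methyl group. It thought the C4-Br5 bond could therefore stretch considerably before the proton moved far. The forecaster judged the sulfur anion to be soft and only moderately basic. Proton transfer to it should lag, with H8 still closer to C8 than to S7. The forecaster expected both H8-C8 and C4-Br5 to be stretched at the transition state, and it thought C4-Br5 would stretch by the wider margin. On the energy, the forecaster argued that a weak sulfur base would have to pull a proton from an unactivated methyl carbon, and it assumed that a good leaving group and the polar medium would ease that task. The forecaster expected intermediate bond orders at the transition state, and it judged the transition state to be central.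

Now the calculation. The path runs in one stage. The saddle point is anti, with an angle H8-C8-C4-Br5 of -175° at the transition state and an angle S7-H8-C8 of 175° at the transition state.

What happens to the bond that loses its proton? The path begins with H8-C8 measuring 1.10 Å at the reactant end of the path, and the optimised saddle point has H8-C8 measuring 1.21 Å at the transition state. The forecast of 1.40 Å for H8-C8 is 0.19 Å longer than the calculated value.

The bond to bromine comes next. It starts as C4-Br5 measuring 2.03 Å at the reactant end of the path and arrives at C4-Br5 measuring 2.75 Å at the transition state. The forecast of 2.45 Å for C4-Br5 is 0.30 Å shorter than the calculated value.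

On the sulfur side, the saddle point holds S7-H8 measuring 1.95 Å, and the path ends with S7-H8 measuring 1.36 Å at the product end of the path.

How far has each bond come by then? Here the bond orders are of Wiberg's kind, in the IAO basis and the charges are IAO charges, at B3LYP-D3(BJ)/ma-def2-SVP (with p functions on hydrogen). The saddle point carries S7-H8 with a bond order of 0.25 at the transition state, H8-C8 with a bond order of 0.66 and C4-Br5 with a bond order of 0.26. Between the two carbons stands C8-C4 with a bond order of 1.30. S7-H8 has made 25% of its change in bond order, and H8-C8 has made 29% of its change in bond order. C4-Br5 has made 71% of its change in bond order. The three forming and breaking bonds have made 42% of their change in bond order on average. The blind forecast that the transition state would be central holds: the saddle point is central. As for the sequence, along the path C4-Br5 changes before H8-C8, and along the path H8-C8 and S7-H8 change together.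

That leaves the energy. The setting, unless another is named: electronic energy, ωB97M-V/def2-TZVP//B3LYP-D3(BJ)/ma-def2-SVP (with p functions on hydrogen), a conductor-like polarizable continuum model of acetonitrile, with a barrier measured from the complex of the two partners; the geometries were optimised in that medium too.

Which orbitals meet? The calculation places the HOMO of partner A at -4.9 eV at B3LYP-D3(BJ)/ma-def2-SVP (with p functions on hydrogen) opposite the LUMO of partner B at -0.6 eV at B3LYP-D3(BJ)/ma-def2-SVP (with p functions on hydrogen), and the gap from the HOMO of partner B to the LUMO of partner A at B3LYP-D3(BJ)/ma-def2-SVP (with p functions on hydrogen), 8.4 eV, is larger than the gap from the HOMO of partner A to the LUMO of partner B at B3LYP-D3(BJ)/ma-def2-SVP (with p functions on hydrogen), 4.3 eV.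

Bending each partner into its saddle-point shape has a price: the electronic distortion energy of partner A at B3LYP-D3(BJ)/ma-def2-SVP (with p functions on hydrogen) in a conductor-like polarizable continuum model of acetonitrile, 0.1 kcal/mol, is smaller than that of partner B, 20.7 kcal/mol. Set against that stands an electronic interaction energy of -12.4 kcal/mol between the two distorted partners at the transition state at B3LYP-D3(BJ)/ma-def2-SVP (with p functions on hydrogen) in a conductor-like polarizable continuum model of acetonitrile.

Between the two ends of the path lies a reaction energy that comes to -16.4 kcal/mol in electronic energy between the minima at the two ends of the path at ωB97M-V/def2-TZVP//B3LYP-D3(BJ)/ma-def2-SVP (with p functions on hydrogen) in a conductor-like polarizable continuum model of acetonitrile.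

For the climb, one figure is an 8.3 kcal/mol barrier in electronic energy above the separated molecules at B3LYP-D3(BJ)/ma-def2-SVP (with p functions on hydrogen) in a conductor-like polarizable continuum model of acetonitrile. The other figure is a 19.8 kcal/mol barrier in electronic energy above the complex of the two partners at ωB97M-V/def2-TZVP//B3LYP-D3(BJ)/ma-def2-SVP (with p functions on hydrogen) in a conductor-like polarizable continuum model of acetonitrile. The blind forecast of 21.0 kcal/mol for the barrier in electronic energy above the complex of the two partners at ωB97M-V/def2-TZVP//B3LYP-D3(BJ)/ma-def2-SVP (with p functions on hydrogen) in a conductor-like polarizable continuum model of acetonitrile lies 1.2 kcal/mol over the calculated value and counts as a hit.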